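`C[C:5](=[O:1])[C:2](c1ccncc1)=[C:6]=[O:8].CO[C:4]#[CH:3]`

Look first at what sits on the reacting atoms. In the first molecule, C2 carries a pyridine ring and is bonded to two carbons: C5, which bears a methyl group and O1, and C6, the ketene carbon, which bears O8. In the second molecule, a triple bond joins C3 and C4; C4 bears a methoxy group and C3 bears a hydrogen. Here is the step as drawn: `C[C:5](=[O:1])[C:2](c1ccncc1)=[C:6]=[O:8].CO[C:4]#[CH:3]>>CO[c:4]1[o:1][c:5](C)[c:2](-c2ccncc2)[c:6](=[O:8])[cH:3]1`.

As drawn, from left to right, this step is a [4+2] cycloaddition of an alpha-oxoketene with an alkyne to a 4H-pyran-4-one.

Which bonds must form? O1-C4 and C6-C3 are the new bonds. The product carries a six-membered ring.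

What would you expect from the structures alone? The forecaster reasoned that the acetyl group and the pyridyl ring should make C6 electrophilic, and that the methoxy group should push density onto C3. The forecaster concluded that the barrier should come mainly from bending the linear ketene and alkyne units. The forecaster reasoned that trading pi bonds for two sigma bonds should release a great deal of energy, and that the new ring should release still more.

How high is the barrier, then? One convention comes before any energy: energies are given in electronic energy at ωB97M-V/def2-TZVP//B3LYP-D3(BJ)/def2-SVP in the gas phase, unless something else is named, and a barrier is counted from the separated molecules. The calculation gives a 10.6 kcal/mol barrier in electronic energy above the separated molecules at ωB97M-V/def2-TZVP//B3LYP-D3(BJ)/def2-SVP in the gas phase. The blind forecast of 15.0 kcal/mol for the barrier in electronic energy above the separated molecules at ωB97M-V/def2-TZVP//B3LYP-D3(BJ)/def2-SVP in the gas phase came out 4.4 kcal/mol too high.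

Start from that bare value and walk along the kinds of energy. First comes an 11.3 kcal/mol barrier in electronic energy with zero-point energy above the separated molecules at ωB97M-V/def2-TZVP//B3LYP-D3(BJ)/def2-SVP in the gas phase. Next you meet an 11.0 kcal/mol barrier in enthalpy above the separated molecules at ωB97M-V/def2-TZVP//B3LYP-D3(BJ)/def2-SVP in the gas phase.

What is the free energy of activation? It is the height of the saddle point above the reactants once thermal motion is counted in, the quantity on which a rate constant depends. Here you find a 24.0 kcal/mol barrier in free energy (harmonic, 1 atm) above the separated molecules at ωB97M-V/def2-TZVP//B3LYP-D3(BJ)/def2-SVP in the gas phase. Handle the low modes differently and you have a 24.6 kcal/mol barrier in free energy (low modes after Grimme, 1 atm) above the separated molecules at ωB97M-V/def2-TZVP//B3LYP-D3(BJ)/def2-SVP in the gas phase. Change the standard state and you reach a 22.1 kcal/mol barrier in free energy (harmonic, 1 M) above the separated molecules at ωB97M-V/def2-TZVP//B3LYP-D3(BJ)/def2-SVP in the gas phase and a 22.7 kcal/mol barrier in free energy (low modes after Grimme, 1 M) above the separated molecules at ωB97M-V/def2-TZVP//B3LYP-D3(BJ)/def2-SVP in the gas phase.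

What about other levels on the same structures? On the geometries optimised at B3LYP-D3(BJ)/def2-SVP, the saddle point's and those of the minima on both sides, the barrier in electronic energy above the separated molecules in the gas phase comes to 5.3 kcal/mol at B3LYP-D3(BJ)/def2-SVP, 8.0 kcal/mol at B3LYP-D3(BJ)/def2-TZVP, 9.6 kcal/mol at M06-2X/6-311+G(d,p), 7.7 kcal/mol at M06-2X/6-31G(d) and 10.6 kcal/mol at ωB97M-V/def2-TZVP. Now compare each with the level of the geometries. Going from B3LYP-D3(BJ)/def2-SVP to B3LYP-D3(BJ)/def2-TZVP//B3LYP-D3(BJ)/def2-SVP, in electronic energy in the gas phase, raises the barrier, counted from the separated molecules, by 2.7 kcal/mol. Then, going from B3LYP-D3(BJ)/def2-SVP to M06-2X/6-31G(d)//B3LYP-D3(BJ)/def2-SVP, in electronic energy in the gas phase, raises the barrier, counted from the separated molecules, by 2.4 kcal/mol. Finally, going from B3LYP-D3(BJ)/def2-SVP to M06-2X/6-311+G(d,p)//B3LYP-D3(BJ)/def2-SVP, in electronic energy in the gas phase, raises the barrier, counted from the separated molecules, by 4.3 kcal/mol.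

Solvent shifts come last. Going from the gas phase to a conductor-like polarizable continuum model of toluene at B3LYP-D3(BJ)/def2-SVP, in electronic energy, raises the barrier, counted from the separated molecules, by 1.4 kcal/mol, and going from the gas phase to the SMD (solvation model based on density) continuum model of toluene at B3LYP-D3(BJ)/def2-SVP, in electronic energy, raises the barrier, counted from the separated molecules, by 1.6 kcal/mol. Then, going from the gas phase to a conductor-like polarizable continuum model of acetonitrile at B3LYP-D3(BJ)/def2-SVP, in electronic energy, raises the barrier, counted from the separated molecules, by 2.6 kcal/mol, and going from the gas phase to the SMD (solvation model based on density) continuum model of acetonitrile at B3LYP-D3(BJ)/def2-SVP, in electronic energy, raises the barrier, counted from the separated molecules, by 2.8 kcal/mol.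

Where does the step lead? It ends with a reaction energy of -64.9 kcal/mol in electronic energy between the minima at the two ends of the path at ωB97M-V/def2-TZVP//B3LYP-D3(BJ)/def2-SVP in the gas phase. A second value is a reaction energy of -68.5 kcal/mol in electronic energy between the minima at the two ends of the path at B3LYP-D3(BJ)/def2-SVP in the gas phase. A third is a reaction energy of -73.4 kcal/mol in electronic energy between the separate, relaxed molecules of the two sides at ωB97M-V/def2-TZVP//B3LYP-D3(BJ)/def2-SVP in the gas phase. The blind forecast of -60.0 kcal/mol for the reaction energy in electronic energy between the separate, relaxed molecules of the two sides at ωB97M-V/def2-TZVP//B3LYP-D3(BJ)/def2-SVP in the gas phase came out 13.4 kcal/mol too high.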